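`C[C:5]1=[C:3](c2ccncc2)[CH2:4][C:2](=O)[O:9][CH2:6]1`

Reading the molecule as drawn, C5 carries a methyl group and C3 carries a pyridine ring, attached through the carbon opposite the ring nitrogen. C3 and C5 are the two carbons of the ring double bond. Next to C3 stands C4, a methylene group, and next to C5 stands C6, a second methylene group. C4 leads on to C2, the carbonyl carbon of the ester group, and C6 leads on to O9, the ester oxygen inside the ring. C2 and O9 carry no substituents of their own, apart from the carbonyl oxygen on C2. The starting material, `C[C:5]1=[C:3](c2ccncc2)[CH2:4][C:2](=O)[O:9][CH2:6]1`, is a ring of six atoms: five carbons and one oxygen, with the ester group built into it.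

In this step the ring comes apart at two places: C4-C2 breaks and C6-O9 breaks. O9-C2 rises to a double bond, and C2 leaves with its two oxygens. That small fragment is carbon dioxide, `O=C=O`. In the remaining four carbons, C3-C5 drops to a single bond, while C4-C3 rises to a double bond and C5-C6 rises to a double bond. The organic product is the open-chain diene `[CH2:6]=[C:5](C)[C:3](=[CH2:4])c1ccncc1`, whose carbon backbone runs C6, C5, C3, C4. The methyl group stays on C5 and the pyridine ring stays on C3, so both groups end up on the two inner carbons of the diene, side by side. C4 and C6, the former ring methylene groups, become its two methylene ends. No bond of the pyridine ring or of the methyl group is among those that change.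

For this reaction's class there is a card, counted over 38 reactions that we computed ourselves; as drawn, each is a retro-hetero-Diels-Alder loss of carbon dioxide from a 3,6-dihydro-2-pyranone to a diene, and each has a path that joins its two ends; all of them start from a 3,6-dihydro-2-pyranone with groups at positions 4 and 5, and have an aryl or hetaryl group as their varied group. A barrier counts from the minimum at the reactant end of the path; all energies are electronic, at ωB97M-V/def2-TZVP//B3LYP-D3(BJ)/def2-SVP in the gas phase. The card's barriers have a median of 44.5 kcal/mol; eight of ten lie between 43.0 kcal/mol and 48.5 kcal/mol. With each member left out in turn, the median of the others misses its barrier by 1.7 kcal/mol on the mean and comes within two kcal/mol for 71% of them. The card's estimate for this reaction, made without it, comes to 44.5 kcal/mol. Its calculated barrier is 44.9 kcal/mol. Against the card's middle eight tenths this barrier lies inside the span. At 0.4 kcal/mol too low, the estimate's miss is smaller than the card's mean error of 1.7 kcal/mol. At the saddle point, for C4-C2 eight of ten of the card's reactions have 1.70 Å to 1.78 Å, the card estimates 1.75 Å, and the calculation gives 1.73 Å; for C6-O9 eight of ten of the card's reactions have 2.17 Å to 2.25 Å, the card estimates 2.22 Å, and the calculation gives 2.23 Å. Judged by how far the bond changes have come, the transition state is central.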